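What happens to this ring closure when the 1,3-dioxolan-2-yl group on the alkyne side chain is exchanged for an ethoxycarbonyl group?

Begin with what the drawing tells you. For the 1,3-dioxolan-2-yl member the reaction is `C/[N+:6]([CH2-:7])=[CH:5]/C.C1COC(C[C:8]#[CH:1])O1>>C[N:6]1[CH2:7][C:8](CC2OCCO2)=[CH:1][C@@H:5]1C`, and the ethoxycarbonyl member uses the alkyne `[CH:1]#[C:8]CC(=O)OCC` with the same other partner. Now look at the reacting atoms. C5 carries a methyl group, N6 carries another, C7 is a bare methylene end, C1 carries only its hydrogen, and C8 carries the side chain. The bonds C5-C1 and C7-C8 form, and a ring of five atoms closes. The group you are changing stands on none of these atoms. It hangs on the methylene attached to C8, so it sits one saturated carbon away from a reacting atom.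

The forecaster reasoned that the barrier would depend mainly on how electron-poor and how unencumbered the alkyne carbons would be. It expected the ester group to pull electron density more strongly than the cyclic acetal. It thought this pull would tighten the orbital match with the other partner and trim the barrier. The flat ester should also tuck in more easily than the acetal ring, and its carbonyl oxygen might sit near the positively charged nitrogen. The forecaster judged that the methylene spacer would weaken both effects. It expected the ethoxycarbonyl member to have the lower barrier, and it guessed a size for the gap between the two members.

Unless something else is named, barriers are counted from the separated molecules and given in electronic energy, in the gas phase, at ωB97M-V/def2-TZVP//B3LYP-D3(BJ)/def2-SVP. The blind forecast that the ethoxycarbonyl member would have the lower barrier holds: the barrier in electronic energy above the separated molecules at ωB97M-V/def2-TZVP//B3LYP-D3(BJ)/def2-SVP in the gas phase for the 1,3-dioxolan-2-yl member, 2.9 kcal/mol, is higher than that for the ethoxycarbonyl member, -0.2 kcal/mol. For the gap itself, the barrier in electronic energy above the separated molecules at ωB97M-V/def2-TZVP//B3LYP-D3(BJ)/def2-SVP in the gas phase of the 1,3-dioxolan-2-yl member lies 3.1 kcal/mol above that of the ethoxycarbonyl member. On its size, the blind forecast of 1.2 kcal/mol for the gap by which the ethoxycarbonyl member would lie below the other, both barriers taken in electronic energy above the separated molecules at ωB97M-V/def2-TZVP//B3LYP-D3(BJ)/def2-SVP in the gas phase, came out 1.9 kcal/mol too small, which counts as a hit.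

Next, open up the two transition states. Charges are IAO charges and bond orders are Wiberg bond orders in the IAO basis, at B3LYP-D3(BJ)/def2-SVP. The side chain stands on C8, so the bond to ask about is C7-C8, and then C5-C1. C5-C1 and C7-C8 are about equally far along at the transition state of the ethoxycarbonyl member. At the transition state of the 1,3-dioxolan-2-yl member, C5-C1 and C7-C8 are about equally far along. Along the path, the transition state is early in both members. Set the two members side by side and you find that the two members are about the same in the share of its change in bond order that C5-C1 has made, the share of its change in bond order that C7-C8 has made, the charge on C5, the charge on C7, the charge on C1 and the charge on C8, all at the transition state.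

Where the step ends, the reaction energy in electronic energy between the separate, relaxed molecules of the two sides at ωB97M-V/def2-TZVP//B3LYP-D3(BJ)/def2-SVP in the gas phase for the ethoxycarbonyl member, -87.1 kcal/mol, and that for the 1,3-dioxolan-2-yl member, -86.6 kcal/mol, are about the same. Last, the barriers once more: the barrier in electronic energy above the separated molecules at B3LYP-D3(BJ)/def2-SVP in the gas phase for the ethoxycarbonyl member, -3.1 kcal/mol, is lower than that for the 1,3-dioxolan-2-yl member, -0.4 kcal/mol.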